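What goes through a forecaster's head on seeing `O=[C:8]([CH:1]=[N+:4]=[N-:3])[CH2:7]Cc1cccc(Cl)c1>>[N:3]#[N:4].O=[C:8]=[CH:1][CH2:7]Cc1cccc(Cl)c1`? The step drawn here, read from left to right, is a Wolff rearrangement. You can read the atoms off the line: C8 is the carbonyl carbon, C1 is the carbon bearing N4 and N3, and C7 is the chain carbon on C8. C7-C1 forms, while C7-C8 and C1-N4 break.

The forecaster reasoned that one coupled motion would do everything, with dinitrogen leaving C1 and C7 shifting from C8 to C1 in the same step. And the price of that motion? The forecaster expected the cost to be paid up front, since pulling the nitrogen away would give up the conjugation of the diazo group with the carbonyl before much of the new carbon-carbon bond was in place. The forecaster argued that C7 would migrate reluctantly, since a plain alkyl carbon would bring no lone pair or aryl ring to help it bridge. The chlorinated ring should be too distant to matter. From all this the forecaster inferred a figure for the barrier.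

What about the transition state? The forecaster pictured C7 roughly midway in its shift. C7 should still be bonded to C8 through a lengthened bond, and it should be only partly bonded to C1. The forecaster reasoned that nitrogen loss would be advanced and the alkyl shift only partly developed, so the transition state should be neither clearly early nor clearly late. The forecaster concluded that it would be central.

Now open the calculation, and start with the energies. Energies are given in electronic energy at ωB97M-V/def2-TZVP//B3LYP-D3(BJ)/def2-SVP in the gas phase, unless something else is named, and a barrier is counted from the minimum at the reactant end of the path. Over the whole step you get a -33.5 kcal/mol reaction energy in electronic energy between the minima at the two ends of the path at ωB97M-V/def2-TZVP//B3LYP-D3(BJ)/def2-SVP in the gas phase. The saddle point on the way carries a single imaginary frequency of 287i cm-1. How high is the climb to it? The calculation gives a barrier in electronic energy above the minimum at the reactant end of the path at ωB97M-V/def2-TZVP//B3LYP-D3(BJ)/def2-SVP in the gas phase that comes to 34.3 kcal/mol. The blind forecast of 31.0 kcal/mol for the barrier in electronic energy above the minimum at the reactant end of the path at ωB97M-V/def2-TZVP//B3LYP-D3(BJ)/def2-SVP in the gas phase lies 3.3 kcal/mol under the calculated value.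

Next, the geometry of that saddle point. The forming bond stands at a C7-C1 distance of 2.22 Å at the transition state, against a C7-C1 distance of 1.51 Å at the product end of the path. The blind forecast of 2.10 Å for C7-C1 at the transition state is 0.12 Å shorter than the calculated value and counts as a hit. The bond from the chain carbon to the carbonyl carbon starts at a C7-C8 distance of 1.53 Å at the reactant end of the path, and then stands at a C7-C8 distance of 1.60 Å at the transition state. The forecast of 1.65 Å for C7-C8 is 0.05 Å longer than the calculated value and counts as a hit. And the bond to nitrogen? You begin with a C1-N4 distance of 1.31 Å at the reactant end of the path and arrive at a C1-N4 distance of 2.18 Å at the transition state.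

What moves in the imaginary mode? C1-N4 makes up 73% of the stretching of the three forming and breaking bonds in the imaginary mode, C7-C1 makes up 23% of the stretching of the three forming and breaking bonds in the imaginary mode, and C7-C8 makes up 4% of the stretching of the three forming and breaking bonds in the imaginary mode.

Turn now to the electrons. The charges are IAO charges and the bond orders are of Wiberg's kind, in the IAO basis, at B3LYP-D3(BJ)/def2-SVP. The optimised structure has a bond order of 0.18 for C7-C1 at the transition state, a bond order of 0.79 for C7-C8 and a bond order of 0.22 for C1-N4. The remaining two bonds on your list carry a bond order of 1.39 for C8-C1 and a bond order of 2.95 for N4-N3. Two charges deserve your eye. N4 carries a charge of 0.26 e on N4 at the reactant end of the path and then a charge of 0.05 e on N4 at the transition state. C1 carries a charge of -0.29 e on C1 at the reactant end of the path and then a charge of -0.22 e on C1 at the transition state.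

How far has each bond come? C1-N4 has covered 84% of the way to its product bond order, while C7-C1 has covered 18% of the way to its product bond order. C7-C8 has covered 19% of the way to its product bond order, and on average the three forming and breaking bonds stand at 40% of their change in bond order. Beside these figures stands a synchronicity of 0.45 at the transition state. Where does the transition state sit, then? The blind forecast that the transition state would be central holds: this is a central transition state.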